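`COC(OC)C(C)(C)[c:1]1[n:7][s:9][c:8](=O)[o:6]1>>COC(OC)C(C)(C)[C:1]#[N+:7][S-:9].O=[C:8]=[O:6]`

`CC(C)CC(C)(C)[c:1]1[n:7][s:9][c:8](=O)[o:6]1>>CC(C)CC(C)(C)[C:1]#[N+:7][S-:9].O=[C:8]=[O:6]`

Each of the two reactions drawn here, read from left to right, is a loss of carbon dioxide from a 1,3,4-oxathiazol-2-one to a nitrile sulfide.

One change separates the two structures: the group on the quaternary carbon attached to C1. In the dimethoxymethyl member that group is a carbon bearing one hydrogen and two methoxy groups; in the isobutyl member it is a methylene carbon leading on to an isopropyl end. The quaternary carbon stands between the changed group and C1, so the group sits one atom beyond a neighbour of the reacting atoms. Two methyl groups complete that quaternary carbon in both members.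

Each reactant holds a five-membered ring. Going round it: C1, N7, S9, C8, O6 and back to C1, with a carbonyl oxygen outside the ring on C8. Two bonds break, C1-O6 and S9-C8, the same two in both reactions, and the drawing shows no new bond between atoms that were apart. The piece that leaves is C8 with O6 and the carbonyl oxygen: carbon dioxide. The piece that stays keeps its side chain on C1 and is the open chain C1, N7, S9, drawn with a triple bond C1-N7, a positive charge on N7 and a negative charge on the terminal S9.

One set of geometries, from B3LYP-D3(BJ)/def2-SVP, serves both kinds of energy, and the harmonic frequencies come from there too; no lower barrier is named where the two lie within 1.0 kcal/mol; a barrier means, for both members, the height above the reactant at its lowest located minimum; every barrier below is computed at B3LYP-D3(BJ)/def2-SVP in the gas phase; for the free energies every molecule counts as an ideal gas at 1 atm and 298.15 K.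

In electronic energy one finds a barrier of 30.0 kcal/mol for the dimethoxymethyl member and of 31.9 kcal/mol for the isobutyl member; between the two lies a gap of 1.9 kcal/mol, the dimethoxymethyl member being the lower.

For the dimethoxymethyl member the barrier in free energy is 27.5 kcal/mol, for the isobutyl member it is 28.9 kcal/mol; the dimethoxymethyl member's is the lower by 1.4 kcal/mol.

The dimethoxymethyl member's barrier moves by -2.5 kcal/mol from electronic energy to free energy, the isobutyl member's by -3.0 kcal/mol; taken as the isobutyl member's barrier less the dimethoxymethyl member's, the gap is +1.9 kcal/mol in electronic energy and +1.4 kcal/mol in free energy, a move of 0.5 kcal/mol.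

For the 189 pairs counted in this class, which 157 reactions make up, 3.3 kcal/mol is the median size of a barrier's move and 0.2 kcal/mol that of a gap's; eight of ten gaps move by 0.5 kcal/mol or less; among the 73 pairs with a called gap in electronic energy the order is the same in free energy for 64, the other way round for none and too close to call for 9; this pair is among those counted.

As for a further pair of this class, the gap in electronic energy stands for the gap in free energy, give or take 0.5 kcal/mol in eight cases of ten; a barrier by itself moves by 3.3 kcal/mol in the median, at least twice as far as a gap (0.2 kcal/mol); these numbers leave aside how near the harmonic treatment comes to the truth.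

This pair's own move of the gap, 0.5 kcal/mol, lies within the 0.5 kcal/mol that covers eight cases of ten; the dimethoxymethyl member has the lower barrier in electronic energy and in free energy alike: the order holds.

How often such an estimate holds was counted on some computed cases of the class; for further cases it may hold less often.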